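`Fc1ccc([C@H:5]2[CH:3]=[CH:6][S:7]2)cc1>>Fc1ccc(/[CH:5]=[CH:3]/[CH:6]=[S:7])cc1`

`C[C@@H:5]1[CH:3]=[CH:6][S:7]1>>C/[CH:5]=[CH:3]/[CH:6]=[S:7]`

Read from left to right, both reactions drawn here are of one class: each is a four-electron ring opening of a 2H-thiete.

The 4-fluorophenyl member and the methyl member share one core: a four-membered ring of three carbons and one sulfur, with one carbon-carbon double bond in it. Around that ring the labelled atoms run C5, C3, C6, S7, and S7 closes back onto C5. C3 and C6 each carry one hydrogen and are joined by the ring's double bond; C5 is the saturated ring carbon, a stereocentre carrying one hydrogen. In both reactions S7-C5 breaks and the ring opens. As drawn, S7-C6 rises to a double bond, C3-C5 rises to a double bond, and C6-C3 drops to a single bond. The one change between the members is the group on C5: the 4-fluorophenyl group in one, the methyl group in the other. This group sits directly on a reacting atom, at one end of the bond that breaks. The products are open chains with the atoms in the sequence C5, C3, C6, S7: each is a thioaldehyde, with S7 doubly bonded to C6 at one end of the chain and the member's group on C5 at the other.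

Every barrier below is computed at B3LYP-D3(BJ)/def2-SVP in the gas phase; a gap is called only where it is larger than 1.0 kcal/mol; the geometries come from B3LYP-D3(BJ)/def2-SVP for both kinds of energy, the harmonic frequencies from the same level; the two barriers have the same kind of zero: the reactant at its lowest located minimum; zero-point-corrected means that the zero-point energy of the harmonic vibrations is added to the electronic energy. In electronic energy the calculation gives 14.0 kcal/mol for the 4-fluorophenyl member and 20.8 kcal/mol for the methyl member, a gap of 6.8 kcal/mol with the 4-fluorophenyl member as the lower. For the 4-fluorophenyl member the barrier in the zero-point-corrected energy is 13.2 kcal/mol, for the methyl member it is 19.3 kcal/mol, a gap of 6.1 kcal/mol with the 4-fluorophenyl member as the lower. From electronic energy to the zero-point-corrected energy the 4-fluorophenyl member's barrier moves by -0.8 kcal/mol and the methyl member's by -1.5 kcal/mol; the methyl member's barrier less the 4-fluorophenyl member's makes a gap of +6.8 kcal/mol before the change and of +6.1 kcal/mol after, a move of 0.7 kcal/mol. Among 54 counted pairs that 45 reactions of the class form, a gap moves by 0.1 kcal/mol in the median where a barrier moves by 0.9 kcal/mol (sizes alone), and by 0.4 kcal/mol or less in eight pairs of ten; 37 of the pairs have a gap that is called in electronic energy: in the zero-point-corrected energy the order is kept in 37 of these, turned round in none and too close to call in none; the count takes in this pair too. When a further pair of the class is taken up, the gap in the zero-point-corrected energy is usually found within 0.4 kcal/mol of the gap in electronic energy; a barrier by itself moves by 0.9 kcal/mol in the median, at least twice as far as a gap (0.1 kcal/mol); how true the harmonic treatment is lies outside these numbers. This pair's gap moves by 0.7 kcal/mol, beyond the allowance of 0.4 kcal/mol; the pair's order holds: the 4-fluorophenyl member has the lower barrier in electronic energy and in the zero-point-corrected energy.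

How often such an estimate holds was counted on some computed cases of the class; for further cases it may hold less often.

Outside that comparison, on the same geometries, the more reliable ωB97M-V/def2-TZVP gives electronic barriers of 21.6 kcal/mol for the 4-fluorophenyl member and 26.5 kcal/mol for the methyl member.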